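The groups at the reacting atoms can be read straight from the drawing of this step: `COC(=O)[CH:6]=[N+:4]=[N-:3].C[C:5]1=[C:9](C)C(=O)OC1=O>>COC(=O)[C@H:6]1[N:4]=[N:3][C@@:9]2(C)C(=O)OC(=O)[C@@:5]12C`. As drawn, from left to right, this step is a 1,3-dipolar cycloaddition of a diazo compound to an alkene. The diazo compound is methyl diazoacetate, `COC(=O)[CH:6]=[N+:4]=[N-:3]`. Its carbon C6 bears one hydrogen and a methyl ester group, whose carbonyl carbon is bonded directly to C6. C6 is joined by a double bond to N4, the central nitrogen, which carries a formal positive charge, and N4 is joined to the terminal nitrogen N3, which carries a formal negative charge. The alkene is dimethylmaleic anhydride, `C[C:5]1=[C:9](C)C(=O)OC1=O`. Its double bond joins C5 and C9 and lies inside a ring of five atoms: C5, C9, two carbonyl carbons and the ring oxygen that links them. Each alkene carbon bears one methyl group and one carbonyl carbon of the anhydride, so neither C5 nor C9 carries a hydrogen. Two new bonds join the partners: C6-C5 forms at one end, and N3-C9 forms at the other. C6-N4 drops to a single bond, and C5-C9 drops to a single bond. N4 and N3 are joined by a double bond in both drawings, and the product shows neither formal charge. The new ring of `COC(=O)[C@H:6]1[N:4]=[N:3][C@@:9]2(C)C(=O)OC(=O)[C@@:5]12C` runs through C6, N4, N3, C9 and C5, and it shares C5 and C9 with the anhydride ring. C6 now bears its hydrogen, the ester group, N4 and C5. C5 and C9 each keep a methyl group and a carbonyl carbon, and C9 now bears N3. All three of these carbons are drawn with a defined configuration. Barriers from the separated molecules, in electronic energy, in the gas phase, on geometries optimised at B3LYP-D3(BJ)/def2-SVP. From M06-2X/def2-TZVP to ωB97M-V/def2-TZVP this step's barrier goes from 20.2 kcal/mol to 17.6 kcal/mol: by -2.6 kcal/mol. The 639 steps of its class computed alike show -1.5 kcal/mol in the median for that change, eight of ten between -2.0 kcal/mol and -0.9 kcal/mol: this step lies under the lower end of that span. In eight of ten or more of these steps the class's median, added to the barrier at M06-2X/def2-TZVP, gave the barrier at ωB97M-V/def2-TZVP to within 0.6 kcal/mol: on a next step of the class computed alike allow for that much. For this step the sum did not come within the allowance: 18.7 kcal/mol, 1.1 kcal/mol from its barrier at ωB97M-V/def2-TZVP; taken as it is, the barrier at M06-2X/def2-TZVP misses that at ωB97M-V/def2-TZVP by 2.6 kcal/mol; this step is one of the 639 steps counted.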